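Which bonds change in `C[N+:2]([CH-:1][C:9](CC#N)=[CH2:5])=[CH2:3]>>C[N:2]1[CH:1]=[C:9](CC#N)[CH2:5][CH2:3]1`, and what barrier do I allow for on a next step of its class?

The one bond to be made is C3-C5, between the two methylene ends of the reactant, and the bonds that change their order are C1-C9, N2-C3 and C9-C5. The step drawn here, read from left to right, is a 1,5-electrocyclisation of a C-vinyl azomethine ylide.

Now read the reactant along its chain. N2 carries a methyl group and a formal positive charge, and it stands between two carbons. One of them is C3, a methylene end joined to N2 by a double bond. The other is C1, a carbon with one hydrogen and a formal negative charge. C1 is joined by a single bond to C9. C9 carries a cyanomethyl group, and its double bond runs to C5, the second methylene end. The open chain therefore has five atoms: C3, N2, C1, C9 and C5. The methyl group and the cyanomethyl group both stand outside that chain, and the bonds within them stay as drawn.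

C3-C5 forms, and the chain closes into a five-membered ring of N2, C1, C9, C5 and C3. N2-C3 drops to a single bond. C9-C5 drops to a single bond as well. C1-C9 rises to a double bond. The product, `C[N:2]1[CH:1]=[C:9](CC#N)[CH2:5][CH2:3]1`, is a neutral ring with both formal charges gone. N2 now bears three single bonds, one of them to its methyl group. C1 keeps its one hydrogen and is doubly bonded to C9, which bears the cyanomethyl group. C3 and C5 are ring methylene groups joined to each other.

Both barriers are electronic energies in the gas phase, counted from the reactant at its lowest located minimum, on geometries from B3LYP-D3(BJ)/def2-SVP. From B3LYP-D3(BJ)/def2-SVP to ωB97M-V/def2-TZVP this step's barrier goes from 11.5 kcal/mol to 11.0 kcal/mol: by -0.5 kcal/mol. The class's own record, 93 steps computed alike: a median move of -1.6 kcal/mol, eight of ten from -1.9 kcal/mol to -0.6 kcal/mol: this step lies over the upper end of that span. The barrier at B3LYP-D3(BJ)/def2-SVP with the class's median added came within 1.0 kcal/mol of the barrier at ωB97M-V/def2-TZVP in eight of ten or more of these steps: allow for as much on a next step of the class. For this step the sum is 9.9 kcal/mol and the barrier at ωB97M-V/def2-TZVP 11.0 kcal/mol: 1.1 kcal/mol apart, outside the allowance; taken as it is, the barrier at B3LYP-D3(BJ)/def2-SVP misses that at ωB97M-V/def2-TZVP by 0.5 kcal/mol; this step is itself among the 93 steps counted.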